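In `N#Cc1ccc([C@H]2C[C@@H:5]3[CH:4]=[CH:8][C@H:7]2[C:6](=O)[O:2]3)cc1>>O=[C:6]=[O:2].N#Cc1ccc([C@H]2C[CH:5]=[CH:4][CH:8]=[CH:7]2)cc1` the carbon bonded to C7 carries one hydrogen and a para-cyanophenyl group, and a methylene carbon links that carbon to C5. The step drawn here, read from left to right, is a retro-Diels-Alder loss of carbon dioxide from the bicyclic adduct of a 2-pyrone and an alkene. The reactant is a bicyclic lactone with C5 and C7 as its bridgeheads, each bearing one hydrogen. Three two-atom bridges run between these bridgeheads. One is the ring alkene, with C4 on C5, C8 on C7, and a double bond between C4 and C8; C4 and C8 each bear one hydrogen. Another is the lactone bridge, with the ring oxygen O2 on C5 and the carbonyl carbon C6 on C7. The remaining bridge is the saturated pair of carbons that holds the methylene group and the para-cyanophenyl group. C5 thus bears an oxygen, and C7 bears a carbonyl carbon.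

Two bonds break: C7-C6 and C5-O2. This takes the lactone bridge away as carbon dioxide, `O=[C:6]=[O:2]`, in which O2-C6 rises to a double bond and C6 bears two doubly bonded oxygens. What stays behind is the six-membered carbon ring of a cyclohexadiene, `N#Cc1ccc([C@@H]2[CH:7]=[CH:8][CH:4]=[CH:5]C2)cc1`. In it, C7-C8 rises to a double bond, C4-C5 rises to a double bond, and C8-C4 drops to a single bond. C5 and C7 are now alkene carbons with one hydrogen each.

Barriers from the reactant at its lowest located minimum, in electronic energy, in the gas phase, on geometries optimised at B3LYP-D3(BJ)/def2-SVP. This step's barrier is 32.1 kcal/mol at B3LYP/def2-SVP and 32.0 kcal/mol at B3LYP-D3(BJ)/def2-SVP: it moves by -0.1 kcal/mol. Among the 244 steps of its class computed alike the median move is -0.3 kcal/mol; between -0.7 kcal/mol and +0.2 kcal/mol lie eight of ten: this step lies inside that span. A small median move, -0.3 kcal/mol: the allowance is what to mind; what carries over to a next step computed alike is the barrier at B3LYP/def2-SVP plus the class's median, with an allowance of 0.5 kcal/mol, as an estimate of the barrier at B3LYP-D3(BJ)/def2-SVP: in the class itself that held for eight of ten or more of the steps. Left as it stands, this step's 32.1 kcal/mol at B3LYP/def2-SVP lies 0.1 kcal/mol from its barrier at B3LYP-D3(BJ)/def2-SVP; the class's median added gives a sum of 31.8 kcal/mol, 0.2 kcal/mol away: within the allowance; for this one step adding the median widens the miss. The 244 steps counted include this step. B3LYP-D3(BJ)/def2-SVP puts this step's barrier too low: on the same geometries ωB97M-V/def2-TZVP gives 39.3 kcal/mol.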